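Notes to self on the furan plus chloroenone step. On seeing the structures, the forecaster thought of a cycloaddition in which both new carbon-carbon bonds would form in one go. The molecules as drawn: `CC[c:6]1[cH:7][cH:8][cH:5]o1` is a five-membered ring with one oxygen and an ethyl group next to that oxygen, and `CC(=O)/[CH:1]=[CH:3]/Cl` is an alkene with an acetyl group on one carbon and a chlorine on the other. Partner A is `CC[c:6]1[cH:7][cH:8][cH:5]o1`, which bears C5, C6, C7 and C8, and partner B is `CC(=O)/[CH:1]=[CH:3]/Cl`, which bears C1 and C3. The ethyl group stands on C6, the acetyl group on C1 and the chlorine on C3. The whole change reads `CC[c:6]1o[cH:5][cH:8][cH:7]1.CC(=O)/[CH:1]=[CH:3]/Cl>>CC[C@@:6]12O[C@@H:5]([CH:8]=[CH:7]1)[C@H:1](C(C)=O)[C@H:3]2Cl`. C6-C3 forms and C5-C1 forms, which closes a six-membered ring of reacting atoms, and the arrangement treated is exo with the enone s-cis.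

The reasoning toward the barrier went like this. The forecaster reasoned that the furan ring would have to give up its cyclic delocalisation, and that this should push the barrier up against an open-chain diene. It reasoned that the acetyl group and the chlorine would pull the barrier back down. The guessed value was expected to sit between these two pulls.

Then the geometry. The forecaster thought that the ethyl group would enrich the ring but would also get in the way at C6. It expected C6-C3 to be the longer of the two forming bonds for that reason, and it expected C5-C1 at the unsubstituted carbon to be the shorter one. The forecaster judged that both distances would still be some way from single-bond values, and that the ring should already be distorted at that point. From these two thoughts the forecaster concluded that the saddle point should be central.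

Now the calculation, geometry to begin with. The optimised saddle point has C6-C3 at 1.97 Å at the transition state. The forecast of 2.45 Å for C6-C3 was 0.48 Å too long. The other forming bond appears as C5-C1 at 2.32 Å. For this distance, the forecast of 2.20 Å for C5-C1 was 0.12 Å too short, which counts as a hit. The guess that C6-C3 would be the longer of the two forming bonds does not hold: it is the shorter one. For reference when I come back to this, the path ends with C6-C3 at 1.57 Å at the product end of the path and C5-C1 at 1.59 Å.

How far along are the bonds? A convention is needed for that: charges are IAO charges and bond orders are Wiberg bond orders in the IAO basis, at B3LYP-D3(BJ)/def2-SVP. On that measure, C6-C3 has made 55% of its change in bond order at the transition state, and C5-C1 has made 35% of its change in bond order. The bonds inside the two partners can be checked as well: the ring of partner A shows C7-C8 with a bond order of 1.58, C6-C7 with a bond order of 1.20 and C8-C5 with a bond order of 1.30. The alkene of partner B is found as C3-C1 with a bond order of 1.35. Charge moves too: partner A has given up 0.23 e of charge at the transition state. Worth writing down next to these, on average the two forming bonds stand at 45% of their change in bond order at the transition state. On the position of the saddle point, the blind forecast that the transition state would be central holds: the saddle point is central.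

Now the energies. The convention for them: what follows is electronic energy at ωB97M-V/def2-TZVP on geometries from B3LYP-D3(BJ)/def2-SVP in the gas phase wherever nothing else is named, with each barrier counted from the separated molecules. What does it cost to bend each partner into its saddle-point shape? Computed, the electronic distortion energy of partner A at B3LYP-D3(BJ)/def2-SVP in the gas phase, 21.5 kcal/mol, is larger than that of partner B, 17.1 kcal/mol. Against these two costs stands an electronic interaction energy of -23.8 kcal/mol between the two distorted partners at the transition state at B3LYP-D3(BJ)/def2-SVP in the gas phase. The product side is reached with a -15.0 kcal/mol reaction energy in electronic energy between the separate, relaxed molecules of the two sides at ωB97M-V/def2-TZVP//B3LYP-D3(BJ)/def2-SVP in the gas phase. A continuum was tried as well: going from the gas phase to a conductor-like polarizable continuum model of acetonitrile at B3LYP-D3(BJ)/def2-SVP, in electronic energy, lowers the barrier, counted from the separated molecules, by 1.1 kcal/mol. Other functionals on the same geometries give me a feel for the spread; one of them yields a barrier of 11.3 kcal/mol in electronic energy above the separated molecules at PBE0-D3(BJ)/def2-SVP//B3LYP-D3(BJ)/def2-SVP in the gas phase, and another yields a barrier of 21.2 kcal/mol in electronic energy above the separated molecules at ωB97X-D/def2-TZVP//B3LYP-D3(BJ)/def2-SVP in the gas phase. The value to keep in mind for this step is a barrier of 18.2 kcal/mol in electronic energy above the separated molecules at ωB97M-V/def2-TZVP//B3LYP-D3(BJ)/def2-SVP in the gas phase. The blind forecast of 16.0 kcal/mol for the barrier in electronic energy above the separated molecules at ωB97M-V/def2-TZVP//B3LYP-D3(BJ)/def2-SVP in the gas phase was 2.2 kcal/mol too low.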